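Student: In `C[c:1]1[n:4][n:6](-c2ccncc2)[c:5](=O)[o:7]1>>C[C:1]#[N+:4][N-:6]c1ccncc1.O=[C:5]=[O:7]`, which bonds have to be made and which have to be broken?

Tutor: Two bonds have to break, C1-O7 and N6-C5, and no bond between two separate atoms has to be made. As drawn, from left to right, this step is a loss of carbon dioxide from a 1,3,4-oxadiazol-2(3H)-one to a nitrile imine. Take the reactant, `C[c:1]1[n:4][n:6](-c2ccncc2)[c:5](=O)[o:7]1`: its five-membered ring runs through C1, N4, N6, C5 and O7 and closes back on C1. C1 bears a methyl group. N6 bears a pyridine ring, joined through the carbon opposite the pyridine nitrogen. C5 bears an exocyclic oxygen as a carbonyl group. Once both bonds are broken, C5 leaves with O7 and the carbonyl oxygen as carbon dioxide, `O=[C:5]=[O:7]`, and C5-O7 rises to a double bond. The other product, `C[C:1]#[N+:4][N-:6]c1ccncc1`, is an open chain in which C1-N4 is drawn as a triple bond. N4 carries a formal positive charge there, and N6 carries a formal negative charge.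

The structures are the gas-phase ones throughout, and a solvent model is laid on them in single-point calculations; one level serves throughout, B3LYP-D3(BJ)/def2-SVP, and the energies are electronic; each barrier stands above the reactant at its lowest located minimum. In a conductor-like polarizable continuum model of acetonitrile this step's barrier is 48.9 kcal/mol; in the SMD (solvation model based on density) continuum model of acetonitrile it is 49.1 kcal/mol; that makes a shift of +0.2 kcal/mol. Among the steps counted for the class, 111 in all, this change of model moves the barrier by +0.5 kcal/mol in the median; +0.2 kcal/mol to +0.8 kcal/mol covers eight of ten steps; this step, itself counted, lies at the lower edge of that span. With a further step of the class in view, the barrier in the SMD model of acetonitrile is estimated as the one in the conductor-like model of acetonitrile plus 0.5 kcal/mol; that estimate has a margin of 0.3 kcal/mol, the span's greatest distance from the median; what the margin covers is the shift's spread among the counted steps, not a model's error; the margin of this class is larger than half of its median shift (0.3 kcal/mol against 0.5 kcal/mol): in eight of ten counted steps the barrier shifts the same way, by +0.2 kcal/mol at one end and +0.8 kcal/mol at the other. With this step's own numbers the rule reads 48.9 kcal/mol plus 0.5 kcal/mol, or 49.4 kcal/mol, and the calculation in the SMD model of acetonitrile has 49.1 kcal/mol, so that 0.3 kcal/mol lies between the two, inside the margin; had nothing been added, only 0.2 kcal/mol would lie between the two: this step is served better without the rule.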